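Bonds first, for the step in these notes: `[CuH:1]<-1(<-[P](C)(C)C)(<-[P](C)(C)C)<-[CH:2](=[CH2:3]1)CO/N=C(\C#N)C(=O)NCC1=NO[C@H](C1)c1ccccc1>>[Cu:1]([CH2:3][CH2:2]CO/N=C(\C#N)C(NCC1C[C@H](c2ccccc2)ON=1)=O)(<-[P](C)(C)C)<-[P](C)(C)C`. As the drawing has it, C2-H1 forms while Cu1-H1 and Cu1-C2 break. What happens here is the shift of a hydride from copper to the inner carbon of a bound alkene. Now the drawing itself, starting at the metal. An arrow marks a ligand atom that lends electrons to the metal, and neighbouring carbons with arrows are held side-on as one unit. The ligands on Cu1 at the start include two trimethylphosphine ligands. Cu1 also carries the hydride H1 and holds the alkene C2-C3 side-on. C3 is a bare terminal methylene carbon. C2 carries the whole substituent, an oxime ether with cyano and amide groups on its carbon, and that chain ends in a ring with oxygen and nitrogen side by side and a phenyl group on it. The chain takes no part in the bond changes, and its stereocentre and oxime geometry stay as drawn. In the final form C2 has gained H1 and become a methylene carbon, Cu1 sits on C3 as an alkyl copper, and both phosphines stay on the metal.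

Now the things the drawing leaves open. Which carbon was allowed to take the copper? The drawing set the direction of addition, the calculation did not choose it, and the direction that puts Cu1 on C2 is not part of this account. Did any other part of the molecule get a turn? No other reactive group of the molecule was tested. What spin state applies? The complex was taken as a singlet at all three points.

Energies and geometries were computed with OrbMol v2 (a neural network potential); the potential was trained to reproduce ωB97M-V/def2-TZVPD, and a small network, taught at that level on copper hydride insertions that leave copper on the inner carbon and on like steps at other metals, but on none that leave copper on the end carbon, corrected both geometries and energies.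

Next, what happens to the atoms around H1 as it crosses from Cu1 to C2? Cu1-H1 goes from 1.60 Å in the starting form to 1.62 Å at the top of the barrier. C2-H1 measures 1.65 Å at the top of the barrier. Cu1-C2 is 2.21 Å in the starting form and 2.13 Å at the top of the barrier. C2-C3 is 1.35 Å in the starting form and 1.42 Å at the top of the barrier. What about the final form? Bond lengths at the end are left out, as too few were checked.

Last, the energy profile, read from one end to the other.

Energies are gas-phase electronic energy, measured from the starting minimum. The forward step takes a climb of 9.6 kcal/mol to the saddle point. The path began from one initial conformer. The second minimum sits 14.5 kcal/mol below the first. The profile also holds a return barrier of 24.1 kcal/mol. And how is the moving hydrogen treated in these energies? Electronic energies hold no zero-point energy, while a hydrogen moves in this step.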